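Question: for the step drawn below, how high is the barrier at the level that produced the geometries, and what do other levels of theory give for the same saddle point?

The step as drawn is `c1ccc([C:4]#[N+:3][S-:6])cc1.CCC[CH:8]=[CH2:7]>>CCC[C@H:8]1[S:6][N:3]=[C:4](c2ccccc2)[CH2:7]1`. C4 carries the phenyl ring and is joined to N3, and N3 in turn carries S6. The formal positive charge stands on N3 and the formal negative charge on S6, which is a terminal atom. In the other molecule, C7 is a methylene end with hydrogens alone, while C8 beside it carries the propyl chain. Two bonds form: C4-C7 and S6-C8. C7-C8 drops to a single bond, and C4-N3, drawn triple on the left, is drawn double on the right. The atoms C4, N3, S6, C8 and C7 make up a five-membered ring in the product. The step drawn here, read from left to right, is a 1,3-dipolar cycloaddition of a nitrile sulfide to an alkene.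

The saddle point and the minima on both sides were optimised at B3LYP-D3(BJ)/def2-SVP, and each further level here is a single point on those structures. Two questions are open. How high is the barrier, and what reaction energy goes with it? How far do these numbers differ from one level to the next?

Energies are given in electronic energy at B3LYP-D3(BJ)/def2-SVP in the gas phase and a barrier is counted from the separated molecules, unless something else is named. The geometry's own level gives the step a 4.7 kcal/mol barrier above the separated molecules, in electronic energy at B3LYP-D3(BJ)/def2-SVP in the gas phase. For the whole step, the calculation arrives at a -45.9 kcal/mol reaction energy between the separate, relaxed molecules of the two sides, in electronic energy at B3LYP-D3(BJ)/def2-SVP in the gas phase.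

Now the two single points that change the basis set alone. The first of them yields a 4.9 kcal/mol barrier above the separated molecules, in electronic energy at B3LYP-D3(BJ)/6-31G(d)//B3LYP-D3(BJ)/def2-SVP in the gas phase. The whole step there comes to a -46.3 kcal/mol reaction energy between the separate, relaxed molecules of the two sides, in electronic energy at B3LYP-D3(BJ)/6-31G(d)//B3LYP-D3(BJ)/def2-SVP in the gas phase. With B3LYP-D3(BJ)/def2-SVP as the reference, B3LYP-D3(BJ)/6-31G(d)//B3LYP-D3(BJ)/def2-SVP moves the barrier, counted from the separated molecules, by no more than 0.2 kcal/mol, in electronic energy in the gas phase: the two values count as about the same.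

The second basis set brings a 7.1 kcal/mol barrier above the separated molecules, in electronic energy at B3LYP-D3(BJ)/def2-TZVP//B3LYP-D3(BJ)/def2-SVP in the gas phase. Its value for the whole step is a -42.2 kcal/mol reaction energy between the separate, relaxed molecules of the two sides, in electronic energy at B3LYP-D3(BJ)/def2-TZVP//B3LYP-D3(BJ)/def2-SVP in the gas phase. With B3LYP-D3(BJ)/def2-SVP as the reference, B3LYP-D3(BJ)/def2-TZVP//B3LYP-D3(BJ)/def2-SVP gives a barrier, counted from the separated molecules, that is 2.4 kcal/mol higher, in electronic energy in the gas phase.

Two levels remain, each built on another functional. The step on the first of these has an 8.8 kcal/mol barrier above the separated molecules, in electronic energy at M06-2X/6-31G(d)//B3LYP-D3(BJ)/def2-SVP in the gas phase. Reactants and product are separated there by a -50.8 kcal/mol reaction energy between the separate, relaxed molecules of the two sides, in electronic energy at M06-2X/6-31G(d)//B3LYP-D3(BJ)/def2-SVP in the gas phase. With B3LYP-D3(BJ)/def2-SVP as the reference, M06-2X/6-31G(d)//B3LYP-D3(BJ)/def2-SVP gives a barrier, counted from the separated molecules, that is 4.1 kcal/mol higher, in electronic energy in the gas phase.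

The last level assigns the step a 9.3 kcal/mol barrier above the separated molecules, in electronic energy at ωB97M-V/def2-TZVP//B3LYP-D3(BJ)/def2-SVP in the gas phase. Reactants and product stand apart by a -53.2 kcal/mol reaction energy between the separate, relaxed molecules of the two sides, in electronic energy at ωB97M-V/def2-TZVP//B3LYP-D3(BJ)/def2-SVP in the gas phase. With B3LYP-D3(BJ)/def2-SVP as the reference, ωB97M-V/def2-TZVP//B3LYP-D3(BJ)/def2-SVP gives a barrier, counted from the separated molecules, that is 4.6 kcal/mol higher, in electronic energy in the gas phase.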